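Note to self, start with what hangs off the reacting atoms: an ethyl group on one end of a carbon-nitrogen double bond, an aminomethyl group on the nitrogen end, all in the open chain `C[CH2:5]/[CH:6]=[N:8]\[CH2:1]N`. The step as drawn is `C[CH2:5]/[CH:6]=[N:8]\[CH2:1]N>>N[CH:1]=[N+:8]=[CH-:6].C[CH3:5]`. In this step, as in every member of its class, a carbon-hydrogen bond forms, a carbon-carbon bond breaks, a carbon-hydrogen bond breaks and a carbon-nitrogen single bond becomes a double bond; the members are steps that start from one molecule, all from two public data sets and recomputed here. The sorting looks at the changing bonds and at which of them share an atom, at nothing beyond in the molecule; the members hold up to 10 non-hydrogen atoms.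

Now the atoms one by one. C6 is the carbon of the double bond; it bears one hydrogen and is joined to C5 and, by that double bond, to N8. C5 is the methylene carbon of the ethyl group and carries the methyl group. N8 has no hydrogen on it and links C6 to C1. C1 is a methylene carbon bearing the amino group, and H1 is one of its two hydrogens. The reactant has six non-hydrogen atoms, no ring and no formal charge.

One molecule gives two here. C5-C6 breaks, which cuts the ethyl group off C6. C1-H1 breaks and C5-H1 forms, which hands H1 from C1 to C5, and the ethyl fragment leaves as ethane, `CC`. C1-N8 rises to a double bond. In the other product, `[CH-:6]=[N+:8]=[CH:1]N`, N8 carries two double bonds and a formal positive charge, C6 bears a formal negative charge, and C1 keeps one hydrogen beside the amino group.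

B3LYP-D3(BJ)/def2-SVP for energies, geometries and harmonic frequencies alike, an ideal gas at 298.15 K and 1 atm; in this class one molecule passes through the saddle point, and barriers count from the minimum at the reactant end of the path. To the electronic barrier are added the changes in zero-point energy and thermal enthalpy and the entropy term, which is minus the temperature times the change in entropy. -5.7 kcal/mol: that is the correction of this step, whose barrier is 85.6 kcal/mol in electronic energy and 79.9 kcal/mol in free energy. 69 of this class's steps give a median correction of -6.3 kcal/mol; their middle four fifths span -7.3 kcal/mol to -4.1 kcal/mol; the step told here lies inside that range. With only the electronic barrier of a further step in hand: take off 6.3 kcal/mol, keep 2.2 kcal/mol as margin; at least four of five counted steps lay inside. Here: 85.6 kcal/mol less 6.3 kcal/mol leaves 79.3 kcal/mol, against 79.9 kcal/mol computed: 0.6 kcal/mol apart, inside the margin. On the same geometries the more reliable ωB97M-V/def2-TZVP gives this step an electronic barrier of 93.7 kcal/mol.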